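The bonds to be made and broken in this step are named by the atom labels of the reaction as drawn: `C[c:9]1[n:11][cH:3][cH:6][n:4][n:5]1.CCC[CH:10]=[CH2:8]>>CCC[C@H:10]1[C@H:6]2[CH:3]=[N:11][C@:9](C)([N:5]=[N:4]2)[CH2:8]1`. As drawn, from left to right, this step is a Diels-Alder reaction of an azine with an alkene.

The azine is `C[c:9]1[n:11][cH:3][cH:6][n:4][n:5]1`, a six-membered ring of three nitrogen and three carbon atoms. Going round the ring, C9 is bonded to N11, N11 to C3, C3 to C6, C6 to N4, N4 to N5, and N5 back to C9. C9 carries the methyl group, the one substituent on the ring. C3 and C6 each carry one hydrogen, and the three nitrogen atoms carry none. The alkene is `CCC[CH:10]=[CH2:8]`, an open chain of five carbons with its double bond at the end of the chain: C8 is a methylene end with two hydrogens, and C10 bears one hydrogen and the propyl group.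

Two bonds form, C9-C8 and C6-C10. They join the alkene carbons to two ring carbons that stand three bonds apart along either path round the ring: the methylene end goes to the carbon with the methyl group, and the carbon with the propyl group goes to the carbon with a hydrogen. No bond breaks. C8-C10 drops to a single bond. In the ring, C9-N5, N4-C6, C9-N11 and C3-C6 each drop to a single bond, while N5-N4 and N11-C3 each rise to a double bond.

The product, `CCC[C@@H:10]1[CH2:8][C@:9]2(C)[N:11]=[CH:3][C@H:6]1[N:4]=[N:5]2`, is bicyclic. Its bridgeheads C6 and C9 are linked by three bridges of two atoms each: C8 and C10, N4 and N5, C3 and N11. C9 now bears the methyl group, N5, N11 and C8; C6 bears its hydrogen, C3, N4 and C10.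

Counted from the separated molecules: electronic energies, gas phase, geometries from B3LYP-D3(BJ)/def2-SVP throughout. The barrier of this step: 19.1 kcal/mol at M06-2X/def2-TZVP; 19.5 kcal/mol at ωB97M-V/def2-TZVP; the move, +0.4 kcal/mol. The class's own record, 221 steps computed alike: a median move of +0.3 kcal/mol, eight of ten from -0.1 kcal/mol to +0.6 kcal/mol: this step lies inside that span. Between M06-2X/def2-TZVP and ωB97M-V/def2-TZVP the class's median move is small, +0.3 kcal/mol: on a next step of this class computed alike it is the allowance that counts: 0.4 kcal/mol around the barrier at M06-2X/def2-TZVP with the median added, as in eight of ten or more of these steps. On this step itself 19.1 kcal/mol with the median added gives 19.4 kcal/mol, 0.1 kcal/mol from the 19.5 kcal/mol at ωB97M-V/def2-TZVP: within that allowance.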